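`Fc1c(F)c(F)c(-c2cccc[n:1]2)c(F)c1F.[CH2:5]1[O:6][O:8]1`

The pyridine nitrogen N1 carries no substituent and has two ring neighbours: one ring carbon bears hydrogen, and the other bears a phenyl ring with fluorine on all five free positions. The second molecule is a dioxirane, a three-membered ring in which the methylene carbon C5 is bonded to both O6 and O8, and O6 is bonded to O8. With labels on the reacting atoms, the reaction reads `Fc1c(F)c(F)c(-c2cccc[n:1]2)c(F)c1F.[CH2:5]1[O:6][O:8]1>>Fc1c(F)c(F)c(-c2cccc[n+:1]2[O-:6])c(F)c1F.[CH2:5]=[O:8]`.

The step drawn here, read from left to right, is an oxidation of a pyridine at nitrogen to its N-oxide by a dioxirane.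

N1-O6 forms as a new bond. O6-O8 and O6-C5 break, so O6 leaves the three-membered ring and ends on N1 with a formal negative charge, while N1 takes a formal positive charge. O8-C5 rises to a double bond, and formaldehyde is the second product. How high is the barrier on the way to these products? And how far does that number differ from one level of theory to another?

The saddle point and the minima on both sides were optimised at B3LYP-D3(BJ)/def2-SVP; every other level named in this paragraph and the next is a single point on those structures. The level is B3LYP-D3(BJ)/def2-SVP in the gas phase, the energies are given in electronic energy and a barrier is counted from the separated molecules, unless something else is named.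

Within one basis set, from B3LYP-D3(BJ)/def2-SVP to B3LYP/def2-SVP//B3LYP-D3(BJ)/def2-SVP the barrier, counted from the separated molecules, rises by 4.7 kcal/mol; both barriers are in electronic energy in the gas phase. With another functional and another basis set, from B3LYP-D3(BJ)/def2-SVP to PBE0-D3(BJ)/def2-TZVP//B3LYP-D3(BJ)/def2-SVP the barrier, counted from the separated molecules, rises by 5.4 kcal/mol; both barriers are in electronic energy in the gas phase. Staying with that basis set and changing the functional once more, from B3LYP-D3(BJ)/def2-SVP to ωB97X-D/def2-TZVP//B3LYP-D3(BJ)/def2-SVP the barrier, counted from the separated molecules, rises by 10.1 kcal/mol; both barriers are in electronic energy in the gas phase. Another basis set again comes with the remaining level, and from B3LYP-D3(BJ)/def2-SVP to M06-2X/6-311+G(d,p)//B3LYP-D3(BJ)/def2-SVP the barrier, counted from the separated molecules, rises by 11.4 kcal/mol; both barriers are in electronic energy in the gas phase.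

What does each of these levels give as the barrier itself? The starting entry is a 10.8 kcal/mol barrier at B3LYP-D3(BJ)/def2-SVP in the gas phase, in electronic energy, above the separated molecules. Beside it stands a 15.5 kcal/mol barrier at B3LYP/def2-SVP//B3LYP-D3(BJ)/def2-SVP in the gas phase, in electronic energy, above the separated molecules. The next entry is a 16.2 kcal/mol barrier at PBE0-D3(BJ)/def2-TZVP//B3LYP-D3(BJ)/def2-SVP in the gas phase, in electronic energy, above the separated molecules, followed by a 20.9 kcal/mol barrier at ωB97X-D/def2-TZVP//B3LYP-D3(BJ)/def2-SVP in the gas phase, in electronic energy, above the separated molecules. The series closes with a 22.2 kcal/mol barrier at M06-2X/6-311+G(d,p)//B3LYP-D3(BJ)/def2-SVP in the gas phase, in electronic energy, above the separated molecules.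

Now the overall change, from the pyridine and the dioxirane to the two products. In the same order of levels, the calculation assigns the step a -34.4 kcal/mol reaction energy at B3LYP-D3(BJ)/def2-SVP in the gas phase, in electronic energy, between the separate, relaxed molecules of the two sides. The next entry is a -33.0 kcal/mol reaction energy at B3LYP/def2-SVP//B3LYP-D3(BJ)/def2-SVP in the gas phase, in electronic energy, between the separate, relaxed molecules of the two sides. Then comes a -29.8 kcal/mol reaction energy at PBE0-D3(BJ)/def2-TZVP//B3LYP-D3(BJ)/def2-SVP in the gas phase, in electronic energy, between the separate, relaxed molecules of the two sides, and after it a -29.3 kcal/mol reaction energy at ωB97X-D/def2-TZVP//B3LYP-D3(BJ)/def2-SVP in the gas phase, in electronic energy, between the separate, relaxed molecules of the two sides. The remaining level gives a -27.9 kcal/mol reaction energy at M06-2X/6-311+G(d,p)//B3LYP-D3(BJ)/def2-SVP in the gas phase, in electronic energy, between the separate, relaxed molecules of the two sides.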